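`CN(C)C(=O)[C:4]1=[C:5](C)[CH2:9][S@@:3](=O)[O:7][CH2:6]1`

We start with what the drawing gives us. C4 carries the dimethylamide group, C5 carries a methyl group, and these two carbons share the ring's carbon-carbon double bond. Beside C5 sits the methylene carbon C9, which is bonded to the sulfur S3. Beside C4 sits the methylene carbon C6, which is bonded to the oxygen O7. S3 is bonded to O7 and carries a further oxygen of its own. Going round, we count C4, C5, C9, S3, O7 and C6, so the drawn molecule is a six-membered ring.

Let us now write the whole step on the board: `CN(C)C(=O)[C:4]1=[C:5](C)[CH2:9][S@@:3](=O)[O:7][CH2:6]1>>CN(C)C(=O)[C:4]([C:5](C)=[CH2:9])=[CH2:6].O=[S:3]=[O:7]`.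

As drawn, from left to right, this step is a retro-hetero-Diels-Alder loss of sulfur dioxide from a sultine to a diene.

We hold the two sides against each other. C9-S3 breaks, and C6-O7 breaks. In the same step, C5-C4 drops to a single bond, while C9-C5 and C4-C6 each rise to a double bond. O7-S3 also rises to a double bond. In the calculation, the reacting atoms at the saddle point form a ring of six atoms, with the shape exo.

The saddle point and the minima on both sides were optimised at B3LYP-D3(BJ)/def2-SVP, and every other level we bring in is a single point on those structures. Two questions stand open. How high is the saddle point above the sultine at each level? And what is the reaction energy at each level?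

Here the level is B3LYP-D3(BJ)/def2-SVP in the gas phase, energies are told in electronic energy and a barrier is measured from the reactant at its lowest located minimum, save where something else is named.

For the level of the geometry, the calculation gives a barrier of 22.5 kcal/mol at B3LYP-D3(BJ)/def2-SVP in the gas phase, in electronic energy, above the reactant at its lowest located minimum. For the overall step, we write beside it a reaction energy of 20.5 kcal/mol at B3LYP-D3(BJ)/def2-SVP in the gas phase, in electronic energy, between the separate, relaxed molecules of the two sides.

We take the other levels one by one, beginning with the one that shares the basis set of the geometry's level. This single point yields a barrier of 22.0 kcal/mol at B3LYP/def2-SVP//B3LYP-D3(BJ)/def2-SVP in the gas phase, in electronic energy, above the reactant at its lowest located minimum. Its value for the overall step is a reaction energy of 13.2 kcal/mol at B3LYP/def2-SVP//B3LYP-D3(BJ)/def2-SVP in the gas phase, in electronic energy, between the separate, relaxed molecules of the two sides. In electronic energy in the gas phase, the change from B3LYP-D3(BJ)/def2-SVP to B3LYP/def2-SVP//B3LYP-D3(BJ)/def2-SVP moves the barrier, counted from the reactant at its lowest located minimum, by 0.5 kcal/mol: the two values count as about the same.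

Now both parts of the name change, method and basis set. On the board goes a barrier of 24.2 kcal/mol at PBE0-D3(BJ)/def2-TZVP//B3LYP-D3(BJ)/def2-SVP in the gas phase, in electronic energy, above the reactant at its lowest located minimum. Next to it we put a reaction energy of 17.5 kcal/mol at PBE0-D3(BJ)/def2-TZVP//B3LYP-D3(BJ)/def2-SVP in the gas phase, in electronic energy, between the separate, relaxed molecules of the two sides. In electronic energy in the gas phase, the change from B3LYP-D3(BJ)/def2-SVP to PBE0-D3(BJ)/def2-TZVP//B3LYP-D3(BJ)/def2-SVP raises the barrier, counted from the reactant at its lowest located minimum, by 1.7 kcal/mol.

One level remains, with the same basis set and another method. The calculation arrives at a barrier of 27.5 kcal/mol at ωB97M-V/def2-TZVP//B3LYP-D3(BJ)/def2-SVP in the gas phase, in electronic energy, above the reactant at its lowest located minimum. For the overall step, this level has a reaction energy of 12.7 kcal/mol at ωB97M-V/def2-TZVP//B3LYP-D3(BJ)/def2-SVP in the gas phase, in electronic energy, between the separate, relaxed molecules of the two sides. In electronic energy in the gas phase, the change from B3LYP-D3(BJ)/def2-SVP to ωB97M-V/def2-TZVP//B3LYP-D3(BJ)/def2-SVP raises the barrier, counted from the reactant at its lowest located minimum, by 5.0 kcal/mol.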